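At the reactant end of the path, before any bond has started to change, one bicyclic molecule stands alone, and the step as drawn runs `COC(=O)C[C@:7]12O[C@H:8]([CH:2]=[CH:3]1)[C:5](C(F)(F)F)=[C:9]2C(F)(F)F>>COC(=O)C[c:7]1o[cH:8][cH:2][cH:3]1.FC(F)(F)[C:5]#[C:9]C(F)(F)F`.

As drawn, from left to right, this step is a retro-Diels-Alder loss of an alkyne from a 7-oxanorbornadiene to a furan.

What is the reactant, atom by atom? Its skeleton contains a six-membered ring of carbon atoms with one oxygen atom as a bridge across it. The ring runs C7, C3, C2, C8, C5, C9 and back to C7. The oxygen atom is bonded to C7 and to C8, and these two carbons are the bridgeheads. Two double bonds lie in the carbon ring, C3-C2 and C5-C9, and they stand opposite each other.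

What sits on these atoms? C7 carries a methylene group, and that methylene group is bonded to the carbonyl carbon of a methyl ester. C7 has no hydrogen. C8 carries one hydrogen, and so do C2 and C3. C5 and C9 each carry a trifluoromethyl group and no hydrogen. The oxygen bridge stands next to both bridgeheads, and the two bridgeheads are unlike: one bears the ester side chain, the other a hydrogen.

Which bonds break? C7-C9 and C8-C5 break. They are the two links that tie the C5 and C9 pair to the bridgeheads. Each of them runs from a bridgehead to a carbon bearing a trifluoromethyl group. As drawn they are also unlike: C7-C9 ends on the bridgehead with the side chain, C8-C5 on the bridgehead with the hydrogen.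

Does any new link form between atoms that were apart? None does. Every other change is a change of order between atoms already bonded.

What becomes of the two pieces of the skeleton? The C5 and C9 pair departs as `FC(F)(F)[C:5]#[C:9]C(F)(F)F`, an alkyne with a trifluoromethyl group on each end, and C5-C9 becomes its triple bond. C7, C3, C2, C8 and the bridging oxygen stay bonded as a five-membered ring, the furan `COC(=O)C[c:7]1[cH:3][cH:2][cH:8]o1`. In that ring C7-C3 rises to a double bond, C2-C8 rises to a double bond, and C3-C2 drops to a single bond. The former bridge is now the ring oxygen. C7 keeps the side chain with the ester group, and C8 keeps its hydrogen.

Energies are electronic, at B3LYP-D3(BJ)/def2-SVP in the gas phase, counted from the minimum at the reactant end of the path; how far a bond has come means the share made of its change in Wiberg bond order between the path's two ends. The barrier comes to 32.5 kcal/mol, the reaction energy to +18.0 kcal/mol. At the saddle point C7-C9 measures 2.27 Å (bond order 0.31) and C8-C5 measures 2.12 Å (bond order 0.38).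

There the two breaking bonds have come 63% of their way on the mean; in its class, 90 steps computed alike, the median is 60% and eight of ten lie between 59% and 62%: this step lies at the upper edge of that span, within a point of its end. Up to a reaction energy of +11.2 kcal/mol, their median, these steps make up the less uphill half, with saddle points at a median of 60%; the other half at 61%: within a point of each other: in this class the two halves do not part; this step is of the more uphill half. Beside two other classes computed alike, from the most downhill on, each with its median reaction energy and the median of how far the bonds have come at its saddle points: a 1,3-dipolar cycloaddition of a nitrile sulfide to an alkene, 410 steps: -33.6 kcal/mol, 27%; a retro-Diels-Alder loss of an alkene from a bicyclooctadiene to an arene, 43 steps: -10.3 kcal/mol, 50%; this step's class, 90 steps: +11.2 kcal/mol, 60%. Within 2 points of the median of this step's class: there lie eight of ten or more of its steps, and so much a next step of the class has to allow for. At the more reliable ωB97M-V/def2-TZVP the median reaction energy for the 1,3-dipolar cycloaddition of a nitrile sulfide to an alkene would be about -44 kcal/mol in place of -33.6 kcal/mol.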